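`[H]/N=[C:5](N)/[C:2](C)=[CH:3]\[O:8]O`

The ring in which the bonds change has four atoms at the saddle point, C5, C2, C3 and O8, in the step `[H]/N=[C:5](N)/[C:2](C)=[CH:3]\[O:8]O>>C[C:2]#[CH:3].[H]/N=[C:5](\N)[O:8]O`. The steps of one class all share one pattern of changing bonds between the same elements; in this step a carbon-oxygen bond forms, a carbon-carbon bond breaks, a carbon-oxygen bond breaks and a carbon-carbon double bond becomes a triple bond; the members are steps that start from one molecule, taken from a public data set and computed anew. Membership goes by the changing bonds and by which of them share an atom, not by what else the molecule bears; the largest member has 10 non-hydrogen atoms. The reactant is one open-chain molecule built on the C2-C3 double bond. C2 bears a methyl group and C5, the carbon of an amidine group, which carries an imino group and an amino group. C3 bears one hydrogen and O8, and O8 carries a hydroxyl group, which makes a hydroperoxy group on C3. As drawn, C5 and O8 stand on the same side of the C2-C3 double bond. In the reactant, C5 holds no bond to oxygen, and O8 is joined to carbon through C3 alone. C5-O8 is the new bond, and it joins the amidine carbon to the oxygen on C3. C5-C2 breaks, which parts the amidine carbon from C2. C3-O8 breaks, which parts the hydroperoxy group from C3. C2-C3 rises to a triple bond, and one molecule gives two. Propyne, `[CH:3]#[C:2]C`, holds the new triple bond between C2, which bears the methyl group, and C3, which bears the hydrogen. In `[H]/N=[C:5](\N)[O:8]O`, C5 now bears the hydroperoxy group through O8, beside its imino and amino groups. Measured from the minimum at the reactant end of the path, the two barriers share one level, B3LYP-D3(BJ)/def2-SVP, which also gave geometries and harmonic frequencies; the gas counts as ideal, 1 atm, 298.15 K; in this class one molecule passes through the saddle point. A Gibbs free energy of activation adds to the electronic barrier the changes in zero-point energy, thermal enthalpy and, times minus the temperature, entropy. This step's barrier is 97.0 kcal/mol in electronic energy and 91.1 kcal/mol in free energy: a correction of -5.9 kcal/mol. Over 78 counted steps of the class: a median correction of -3.0 kcal/mol, -4.5 kcal/mol to -2.0 kcal/mol for four in five; this step's correction lies under that range. With only the electronic barrier of a further step in hand: take off 3.0 kcal/mol, keep 1.5 kcal/mol as margin; at least four of five counted steps lay inside. The rule's answer for this step is 94.0 kcal/mol, the calculated barrier 91.1 kcal/mol; they part by 2.9 kcal/mol: outside the margin.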